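`[N-:9]=[N+:1]=[O:3].c1cncc([C:4]#[CH:8])c1`

Note to self, starting from the drawing. C4 of the alkyne `c1cncc([C:4]#[CH:8])c1` carries the pyridine ring, attached through the ring carbon meta to the ring nitrogen, and C8 at the other end of the triple bond carries a hydrogen. Nitrous oxide `[N-:9]=[N+:1]=[O:3]` is a chain of three atoms with no substituents: N9 at one end with the formal negative charge, N1 in the middle with the formal positive charge, O3 at the other end. Drawn whole, the step is `[N-:9]=[N+:1]=[O:3].c1cncc([C:4]#[CH:8])c1>>c1cncc(-[c:4]2[n:9][n:1][o:3][cH:8]2)c1`.

The step drawn here, read from left to right, is a 1,3-dipolar cycloaddition of nitrous oxide to an alkyne.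

Two bonds form. O3-C8 forms at the alkyne carbon with the hydrogen, and N9-C4 forms at the alkyne carbon with the pyridine ring. O3-N1 drops to a single bond, and C4-C8 drops from a triple to a double bond. The product `c1cncc(-[c:4]2[cH:8][o:3][n:1][n:9]2)c1` has a new five-membered ring of two carbons, two nitrogens and one oxygen, in which C8 now bears O3 and C4 now bears N9.

On geometries from B3LYP-D3(BJ)/def2-SVP throughout: electronic energies in the gas phase, with barriers from the separated molecules. 24.1 kcal/mol at B3LYP-D3(BJ)/def2-SVP, 29.6 kcal/mol at ωB97M-V/def2-TZVP: this step's barrier moves by +5.5 kcal/mol between the two. The moves of 119 steps computed alike in its class have the median +5.5 kcal/mol; the middle eight tenths reach from +5.1 kcal/mol to +5.8 kcal/mol: this step lies inside that span. The barrier at ωB97M-V/def2-TZVP of a next step computed alike is estimated by its barrier at B3LYP-D3(BJ)/def2-SVP with the class's median added, give or take 0.4 kcal/mol: of the steps counted, eight of ten or more bear that out. Left as they are, this step's two barriers are 5.5 kcal/mol apart; adding the median gives 29.6 kcal/mol and leaves 0.0 kcal/mol: within the allowance. This step is one of the 119 steps counted.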